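Question: which number is the barrier of the step `CCC[C:8]1([C:4](=[O:1])[N-:7][Cl:9])CC1>>CCC[C:8]1([N:7]=[C:4]=[O:1])CC1.[Cl-:9]`?

Answer: C8-N7 forms, C8-C4 breaks and N7-Cl9 breaks. The ring carbon C8 thus passes from C4 to N7, and Cl9 departs from N7 as a free ion. C4-N7 rises to a double bond. The negative formal charge stands on N7 on the left and on Cl9 on the right. The reactant holds a three-membered ring, and one ring carbon carries both a propyl chain and the side chain that ends in chlorine. As drawn, from left to right, this step is a Hofmann rearrangement of an N-haloamide anion to an isocyanate and a halide ion.

That drawing leaves the energy open. How high does the path climb from the reactant, how far does that figure move from level to level, and where does the step end?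

One and the same saddle point can be quoted as several numbers, each correct once its kind of energy, its zero, its level and its medium are named. Unless something else is named, barriers are counted from the reactant at its lowest located minimum and given in electronic energy, in a conductor-like polarizable continuum model of water, at ωB97M-V/def2-TZVP//B3LYP-D3(BJ)/ma-def2-SVP (with p functions on hydrogen); the geometries were optimised in that medium too. The step has a barrier of 20.3 kcal/mol above the reactant at its lowest located minimum, in electronic energy at ωB97M-V/def2-TZVP//B3LYP-D3(BJ)/ma-def2-SVP (with p functions on hydrogen) in a conductor-like polarizable continuum model of water.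

Now the geometries stay and only the energy evaluation changes. Level after level on the same structures (the saddle point and the minima on both sides, from B3LYP-D3(BJ)/ma-def2-SVP (with p functions on hydrogen)), the barrier in electronic energy above the reactant at its lowest located minimum in a conductor-like polarizable continuum model of water reads 13.0 kcal/mol at B3LYP-D3(BJ)/ma-def2-SVP (with p functions on hydrogen), 20.8 kcal/mol at M06-2X/def2-TZVP, 18.4 kcal/mol at PBE0-D3(BJ)/def2-TZVP, 19.3 kcal/mol at ωB97X-D/def2-TZVP and 20.3 kcal/mol at ωB97M-V/def2-TZVP. Each of these five values belongs to the one saddle point.

The last question concerns the other end of the path. The reaction has a reaction energy of -38.8 kcal/mol between the minima at the two ends of the path, in electronic energy at ωB97M-V/def2-TZVP//B3LYP-D3(BJ)/ma-def2-SVP (with p functions on hydrogen) in a conductor-like polarizable continuum model of water. The same path has a reaction energy of -46.7 kcal/mol between the minima at the two ends of the path, in electronic energy at B3LYP-D3(BJ)/ma-def2-SVP (with p functions on hydrogen) in a conductor-like polarizable continuum model of water.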